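Take the step as drawn, `CC(C)[C:3]1=[C:8](C)[CH2:6]C[CH2:5]1>>CC(C)[C:3]1=[CH:5]C[CH:6]=[C:8]1C.[H][H]`: H5-H6 forms, while H5-C5 and C6-H6 break. As drawn, from left to right, this step is a loss of dihydrogen from a five-membered ring (a 1,4-elimination across the ring). The ring has five members, C3 carries the isopropyl group and C8 the methyl group. H5 leaves from C5 and H6 leaves from C6, and the methylene carbon between C5 and C6 keeps both its hydrogens. C5-C3 rises to a double bond, C8-C6 rises to a double bond, and C3-C8 drops to a single bond.

The saddle point and the minima on both sides were optimised at B3LYP-D3(BJ)/def2-SVP in the gas phase; each further level named here is a single point on those geometries. What has to be known? How high is the saddle point at each level, what separates the two sides of the step, and how much does a quoted barrier depend on the level named beside it?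

Here the level is B3LYP-D3(BJ)/def2-SVP in the gas phase, energies are told in electronic energy and a barrier is measured from the reactant at its lowest located minimum, save where something else is named. The starting value is the one from the level of the geometries: the step carries a barrier of 61.1 kcal/mol in electronic energy above the reactant at its lowest located minimum at B3LYP-D3(BJ)/def2-SVP in the gas phase. A single number tells the sceptic nothing about the others, so each one has to be fetched. The first single point yields a barrier of 66.3 kcal/mol in electronic energy above the reactant at its lowest located minimum at B3LYP/6-31G(d)//B3LYP-D3(BJ)/def2-SVP in the gas phase. The second yields a barrier of 61.5 kcal/mol in electronic energy above the reactant at its lowest located minimum at B3LYP-D3(BJ)/def2-TZVP//B3LYP-D3(BJ)/def2-SVP in the gas phase. The third single point delivers a barrier of 66.1 kcal/mol in electronic energy above the reactant at its lowest located minimum at M06-2X/6-311+G(d,p)//B3LYP-D3(BJ)/def2-SVP in the gas phase. The fourth delivers a barrier of 64.9 kcal/mol in electronic energy above the reactant at its lowest located minimum at ωB97M-V/def2-TZVP//B3LYP-D3(BJ)/def2-SVP in the gas phase.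

The two ends of the step need the same scrutiny, with `CC1=C(C(C)C)CCC1` on one side and `CC1=CCC=C1C(C)C` and `[H][H]` on the other. The level of the geometries has a reaction energy that comes to 32.4 kcal/mol in electronic energy between the separate, relaxed molecules of the two sides at B3LYP-D3(BJ)/def2-SVP in the gas phase. The first single point has a reaction energy that comes to 31.7 kcal/mol in electronic energy between the separate, relaxed molecules of the two sides at B3LYP/6-31G(d)//B3LYP-D3(BJ)/def2-SVP in the gas phase. The second has a reaction energy that comes to 29.7 kcal/mol in electronic energy between the separate, relaxed molecules of the two sides at B3LYP-D3(BJ)/def2-TZVP//B3LYP-D3(BJ)/def2-SVP in the gas phase. The third has a reaction energy that comes to 32.1 kcal/mol in electronic energy between the separate, relaxed molecules of the two sides at M06-2X/6-311+G(d,p)//B3LYP-D3(BJ)/def2-SVP in the gas phase. The fourth has a reaction energy that comes to 32.3 kcal/mol in electronic energy between the separate, relaxed molecules of the two sides at ωB97M-V/def2-TZVP//B3LYP-D3(BJ)/def2-SVP in the gas phase.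

Back to the barrier, and to the last question: how large is each difference, and in which direction? Taking the single points in the same sequence, with B3LYP-D3(BJ)/def2-SVP as the reference, B3LYP/6-31G(d)//B3LYP-D3(BJ)/def2-SVP gives a barrier, counted from the reactant at its lowest located minimum, that is 5.2 kcal/mol higher, in electronic energy in the gas phase. For the second, with B3LYP-D3(BJ)/def2-SVP as the reference, B3LYP-D3(BJ)/def2-TZVP//B3LYP-D3(BJ)/def2-SVP moves the barrier, counted from the reactant at its lowest located minimum, by no more than 0.4 kcal/mol, in electronic energy in the gas phase: the two values count as about the same. For the third, with B3LYP-D3(BJ)/def2-SVP as the reference, M06-2X/6-311+G(d,p)//B3LYP-D3(BJ)/def2-SVP gives a barrier, counted from the reactant at its lowest located minimum, that is 5.0 kcal/mol higher, in electronic energy in the gas phase. For the fourth, with B3LYP-D3(BJ)/def2-SVP as the reference, ωB97M-V/def2-TZVP//B3LYP-D3(BJ)/def2-SVP gives a barrier, counted from the reactant at its lowest located minimum, that is 3.8 kcal/mol higher, in electronic energy in the gas phase.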